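`CC/[CH:8]=[N+:4](/C)[O-:7].CO[CH:6]=[CH2:1]`

Let us take our time and begin with what the drawing gives us. On the left we have a chain of three heavy atoms, C8, N4 and O7. C8 carries an ethyl group and one hydrogen and is drawn double to N4. N4 carries a methyl group and the formal positive charge, and O7, bonded to N4, carries the formal negative charge. The other molecule is a plain alkene: C6 carries a methoxy group and one hydrogen, and C1 is a methylene end. Here is the whole step as we write it on the board: `CC/[CH:8]=[N+:4](/C)[O-:7].CO[CH:6]=[CH2:1]>>CC[C@H:8]1[N:4](C)[O:7][C@@H:6](OC)[CH2:1]1`.

As drawn, from left to right, this step is a 1,3-dipolar cycloaddition of a nitrone to an alkene.

Now we read the two sides against each other. C8-C1 is a new bond, and so is O7-C6. C8-N4 drops to a single bond, and C1-C6 drops to a single bond as well. N4-O7 is drawn single on both sides. The new ring holds five atoms: C8, N4, O7, C6 and C1. In that ring, C6 carries two oxygens, O7 and the oxygen of the methoxy group, while C8 keeps its ethyl group and N4 keeps its methyl group. Both C8 and C6 are drawn as stereocentres. We follow the exo transition state here.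

Two matters stand open on the board: the height of the path, and the place of the transition state along it. We need two conventions on the board as well. Unless something else is named, an energy here is an electronic energy at B3LYP-D3(BJ)/def2-SVP in the gas phase and a barrier is counted from the complex of the two partners. Bond orders are Wiberg bond orders in the IAO basis. The path has a single stage.

The atoms to watch are C8 and C1 on one side of the ring, O7 and C6 on the other. Once 2% of the stretch of the path in which the bonds change lies behind, the electronic energy at B3LYP-D3(BJ)/def2-SVP in the gas phase has come to 5.5 kcal/mol above the complex of the two partners; C8-C1 measures 2.68 Å (bond order 0.06), O7-C6 measures 2.60 Å (0.06).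

How high does the path climb? The calculation gives a barrier that comes to 13.9 kcal/mol in electronic energy above the complex of the two partners at B3LYP-D3(BJ)/def2-SVP in the gas phase. Right beside it stands a barrier that comes to 17.1 kcal/mol in electronic energy above the complex of the two partners at ωB97M-V/def2-TZVP//B3LYP-D3(BJ)/def2-SVP in the gas phase.

Where on the way does the transition state lie? The transition state lies at 41% of the stretch of the path in which the bonds change.

How far have the bond changes come at that point? Judged by how far the bond changes have come at the transition state, 35% on average (under 40% early, over 60% late), the transition state is early; the per cent of the stretch says where it lies on the way, which is another measure.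

Back to the same four atoms, C8 and C1, O7 and C6, now at the far side of the stretch. Once 99% of the stretch of the path in which the bonds change lies behind, the electronic energy at B3LYP-D3(BJ)/def2-SVP in the gas phase has come to 20.6 kcal/mol below the complex of the two partners; C8-C1 measures 1.56 Å (bond order 0.97), O7-C6 measures 1.53 Å (0.86).

At 99% of that stretch the path is not yet at its end: the energy there lies 5.3 kcal/mol above the minimum at the product end of the path. For the step as a whole, the calculation has a reaction energy of -25.9 kcal/mol in electronic energy between the minima at the two ends of the path at B3LYP-D3(BJ)/def2-SVP in the gas phase.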